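Given `CC(C)[N:2]1[CH2:3][CH2:8][C:5]1=O>>CC(C)[N:2]=[C:5]=O.[CH2:3]=[CH2:8]`, which bonds change between which atoms, and how far is the barrier of this step corrected?

The nitrogen N2 carries an isopropyl group, attached through the carbon that bears the two methyl groups. Next to N2 stand two ring carbons: C5, which carries the carbonyl oxygen, and C3, a methylene carbon. C8, the second methylene carbon, links C3 to C5 and carries two hydrogens and no other group. No atom bears a formal charge.

The step drawn here, read from left to right, is a [2+2] cycloreversion of a beta-lactam to an alkene and an isocyanate.

The reactant `CC(C)[N:2]1[CH2:3][CH2:8][C:5]1=O` is a single molecule with a four-membered ring, running N2, C3, C8, C5 and back to N2, and its amide unit lies in that ring, with N2 and C5 as neighbours. The right side of the arrow holds two molecules, `CC(C)[N:2]=[C:5]=O` and `[CH2:3]=[CH2:8]`. Two bonds break, and they stand opposite each other in the ring: C8-C5 and C3-N2. The other two ring bonds remain. C8-C3 rises to a double bond, and the two methylene carbons now make up `C=C` on their own, each with its two hydrogens. N2-C5 rises to a double bond, and C5 now bears two double bonds, one to N2 and one to the oxygen, while N2 keeps its isopropyl group. No bond arises between atoms that were unbonded in the reactant. No bond to hydrogen changes as drawn, and the carbon-oxygen double bond at C5 stands on both sides of the arrow.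

Counted from the reactant at its lowest located minimum; in this class one molecule passes through the saddle point; all at B3LYP-D3(BJ)/def2-SVP in the gas phase, the geometries and harmonic frequencies too. Added here is the change in zero-point energy, the energy that a molecule's vibrations keep even at absolute zero. This reaction's barrier: 58.4 kcal/mol in electronic energy, 55.1 kcal/mol with zero-point energy; the correction is -3.3 kcal/mol. Four in five of 43 counted reactions of the class show a correction from -3.5 kcal/mol to -2.5 kcal/mol, median -3.3 kcal/mol. A margin of 0.8 kcal/mol around the electronic barrier less 3.3 kcal/mol took in at least four in five of these reactions: keep it for a further reaction. 58.4 kcal/mol less 3.3 kcal/mol leaves 55.1 kcal/mol; computed: 55.1 kcal/mol; the gap, 0.0 kcal/mol, lies inside the margin.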